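How high is the barrier of the step `c1c2c(cccc2)c(C[N:4](C)CC(=C)C#CC(C)(C)C)cc1.C[CH2:9][Br:6]>>C=C(C#CC(C)(C)C)C[N@+:4](C)(Cc1cccc2ccccc12)[CH2:9]C.[Br-:6]`, and how long are N4-C9 and C9-Br6 at the saddle?

On seeing the structures, the forecaster reasoned that the lone pair on N4 would attack C9 from the back side and would displace bromide in a single concerted act. In the substrate, N4 bears a methyl group, a naphthylmethyl group and a methylene group joined to a carbon that carries a terminal alkene and an alkyne capped by a tert-butyl group. In the bromoethane, C9 carries the bromine and a methyl group. N4-C9 forms and C9-Br6 breaks. In the product, N4 carries four carbon groups and a formal positive charge, with bromide as the counterion. What happens here is a substitution of halide by a tertiary amine.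

The forecaster reasoned that two neutral partners would give a separated ion pair. It expected that separation to cost energy, with only the attraction between the new ammonium centre and the bromide to help. It reasoned that the transition state should therefore be fairly late and substantially polarized. C9-Br6 should be stretched beyond its normal length, and N4-C9 should be fairly short but should remain clearly longer than a finished bond. The forecaster judged the amine to be fairly nucleophilic. The forecaster reasoned that the methyl group on C9 would add some cost compared with a methyl electrophile. It thought the groups on N4 would add a little more and might slightly lengthen the forming bond.

The source of both energies and geometries is OrbMol v2 (a neural network potential). Throughout, the zero is the two partners' complex, in gas-phase electronic energy, unless noted. For this step the calculation arrives at a 26.9 kcal/mol barrier. The blind guess of 24.0 kcal/mol for the barrier turned out 2.9 kcal/mol too low. A single initial conformer lies behind the barrier.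

Next comes the geometry, and bond orders (Wiberg) and charges are those of GFN2-xTB. The saddle point shows a bond order of 0.35 for N4-C9 at the saddle point beside a bond order of 0.51 for C9-Br6.

On the leaving side, the computed structures give C9-Br6 of length 1.96 Å in the path's first minimum. The saddle point has C9-Br6 of length 2.54 Å at the saddle point. The forecast of 2.52 Å for C9-Br6 was 0.02 Å too short.

For the new bond, the optimised structures show N4-C9 measuring 1.52 Å at the product end. The saddle point has N4-C9 at 2.00 Å in the transition state. The guess of 2.05 Å for N4-C9 was 0.05 Å too long. The potential imitates ωB97M-V/def2-TZVPD.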